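`COC[C:9]1=[CH:1][CH2:6][N:3]1C(C)=O`

This case concerns one step and one pair of substituents, and the discussion is confined to them. The reactant holds a ring of four atoms: N3, C6, C1 and C9. N3 has two ring neighbours, C9 and C6, and carries an acetyl group as its third substituent. C9 carries a methoxymethyl group and is bonded to C1 by the ring's drawn double bond. C1 bears one hydrogen, and C6 is a methylene carbon that lies between C1 and N3.

The reaction as drawn is `COC[C:9]1=[CH:1][CH2:6][N:3]1C(C)=O>>COC/[C:9]([CH:1]=[CH2:6])=[N:3]\C(C)=O`.

As drawn, from left to right, this step is a ring opening of N-acyl-2-azetines to N-acyl-1-azadienes.

Reading across the arrow, N3-C6 breaks, and an open chain is left. In the drawing, N3-C9 rises to a double bond, C1-C6 rises to a double bond, and C9-C1 drops to a single bond. The product has C6 as a terminal methylene carbon, and C9 is bonded to C1, N3 and the methoxymethyl group. The acetyl group stands on N3 on both sides of the arrow. The drawing gives the connectivity at the two ends and leaves the energies open, and for those the path has to be followed from the reactant end.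

What follows is electronic energy at B3LYP-D3(BJ)/def2-SVP in the gas phase, with each barrier counted from the minimum at the reactant end of the path, wherever nothing else is named. By bond order is meant the Wiberg bond order in the IAO basis, by charge the IAO charge. Along the path the bonds change in one stage.

The bond to watch along the path is N3-C6, which joins the ring nitrogen to the methylene carbon. 22% of the way along the stretch of the path in which the bonds change, the electronic energy at B3LYP-D3(BJ)/def2-SVP in the gas phase lies 20.3 kcal/mol above the minimum at the reactant end of the path; N3-C6 measures 1.78 Å (bond order 0.85).

Where does the transition state lie? The transition state comes at 57% of the stretch of the path in which the bonds change. The bond to read at that place is again N3-C6. 57% of the way along the stretch of the path in which the bonds change, the electronic energy at B3LYP-D3(BJ)/def2-SVP in the gas phase lies 33.6 kcal/mol above the minimum at the reactant end of the path; N3-C6 measures 2.05 Å (bond order 0.55).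

How far has the breaking bond come at the transition state? Early or late is judged here by the bond order: the breaking bond has come 47% of its way at the transition state (early under 40%, late over 60%), which makes it central; the place on the way, in per cent of the stretch, is a second measure.

At what place on the stretch is the breaking bond half changed? N3-C6 is half changed at 59% of the stretch of the path in which the bonds change.

How high is the barrier of this step? The calculation gives a barrier of 33.6 kcal/mol at B3LYP-D3(BJ)/def2-SVP in the gas phase, in electronic energy, above the minimum at the reactant end of the path, and beside it stands a barrier of 35.9 kcal/mol at ωB97M-V/def2-TZVP//B3LYP-D3(BJ)/def2-SVP in the gas phase, in electronic energy, above the minimum at the reactant end of the path.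

The point at 57% of the stretch of the path in which the bonds change is not the path's end: its energy stands 43.0 kcal/mol above the minimum at the product end of the path. The step has a reaction energy of -9.4 kcal/mol at B3LYP-D3(BJ)/def2-SVP in the gas phase, in electronic energy, between the minima at the two ends of the path.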